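A: On the left of `CC(C)[C@@H:4]1[C:7](C)=[CH:8][C:9]1=O>>CC(C)/[CH:4]=[C:7](/C)[CH:8]=[C:9]=O`, C4 carries an isopropyl group and one hydrogen, C7 carries a methyl group, C8 carries one hydrogen, and C9 is the carbonyl carbon. The drawn ring has four atoms.

B: C4 and C9 are neighbours in that ring, then, with the isopropyl group right beside the carbonyl carbon. What does the right side do to them?

A: The step drawn here, read from left to right, is an electrocyclic ring opening of a cyclobutenone to a vinylketene. C9-C4 breaks, and the ring is gone. C7-C4 rises to a double bond, C8-C7 drops to a single bond, and C9-C8 rises to a double bond, while C9 keeps its oxygen. The methyl group stays on C7 and the isopropyl group on C4.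

B: Then the questions are plain. How long is C9-C4 at the saddle point? How far has it gone in bond order, and where do the three other ring bonds stand at that moment? Where does the saddle point lie between the two ends? Does charge gather on C4 or on C9 as they part? How high is the climb, and where does it end?

A: Take the length. The reactant has C9-C4 at 1.57 Å at the reactant end of the path, and the optimised transition state has C9-C4 at 2.14 Å at the transition state.

B: And in bond order?

A: Bond orders are Wiberg bond orders in the IAO basis and charges are IAO charges, at B3LYP-D3(BJ)/def2-SVP. The same structure shows a bond order of 0.40 for C9-C4 at the transition state, and C9-C4 stands at 60% of its change in bond order. The remaining ring bonds show a bond order of 1.37 for C9-C8, a bond order of 1.34 for C7-C4 and a bond order of 1.35 for C8-C7.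

B: Where does that put the saddle point?

A: The transition state is central. The path has a single stage.

B: Now the charges on the two atoms that part company.

A: The calculation has C4 with a charge of -0.16 e at the reactant end of the path and C4 with a charge of -0.23 e at the transition state. Alongside them stand C9 with a charge of 0.37 e at the reactant end of the path and C9 with a charge of 0.39 e at the transition state.

B: How high is the climb?

A: Unless the sentence names something else, read every energy as electronic energy at B3LYP-D3(BJ)/def2-TZVP on geometries from B3LYP-D3(BJ)/def2-SVP in the gas phase and every barrier as measured from the minimum at the reactant end of the path. One set of structures, the saddle point and the minima on both sides as optimised at B3LYP-D3(BJ)/def2-SVP, gives a barrier in electronic energy above the minimum at the reactant end of the path in the gas phase of 29.6 kcal/mol at B3LYP-D3(BJ)/def2-SVP, 31.6 kcal/mol at M06-2X/def2-TZVP, 32.2 kcal/mol at ωB97M-V/def2-TZVP, 34.9 kcal/mol at ωB97X-D/def2-SVP and 27.8 kcal/mol at B3LYP-D3(BJ)/def2-TZVP.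

B: Does a continuum medium around the molecule alter that height?

A: The barrier, counted from the reactant at its lowest located minimum, rises by 2.0 kcal/mol on the way from the gas phase into the SMD (solvation model based on density) continuum model of acetonitrile, at B3LYP-D3(BJ)/def2-SVP, in electronic energy.

B: Where does the step end?

A: The step closes with a -2.6 kcal/mol reaction energy at B3LYP-D3(BJ)/def2-TZVP//B3LYP-D3(BJ)/def2-SVP in the gas phase, in electronic energy, between the minima at the two ends of the path.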